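The groups at the reacting atoms come straight off the drawing of `CC(=O)[C:7]#[N+:6][O-:5].C[C:3]#[C:1]c1ccoc1>>CC(=O)[c:7]1[n:6][o:5][c:3](C)[c:1]1-c1ccoc1`. As drawn, from left to right, this step is a 1,3-dipolar cycloaddition of a nitrile oxide to an alkyne. C7 of the nitrile oxide carries an acetyl group, with the ketone carbon bonded directly to C7. C7 is triple-bonded to N6, which bears a formal plus charge, and N6 is singly bonded to O5, which bears a formal minus charge. The other molecule on the left is an alkyne with the triple bond C1-C3. A methyl group sits on C3, and a furan ring sits on C1, joined through a ring carbon that has no bond to the ring oxygen. The one molecule on the right is an isoxazole whose ring has five atoms, in the order C7, N6, O5, C3, C1. Two bonds are new: C7-C1 forms between the acetyl-bearing carbon and the furan-bearing carbon, and O5-C3 forms between the oxygen and the methyl-bearing carbon. No link between two atoms is gone outright. C7-N6 and C1-C3 are triple on the left and double in a drawing of the ring with localised bonds, and the formal charges on N6 and O5 are absent on the right. Both levels are run on one set of geometries, from B3LYP-D3(BJ)/def2-SVP; the energies are electronic, in the gas phase; a reaction energy is the difference between the separate, relaxed molecules of the two sides. This step's reaction energy reads -82.6 kcal/mol at B3LYP-D3(BJ)/def2-SVP and -86.5 kcal/mol at ωB97M-V/def2-TZVP, a shift of -3.9 kcal/mol. Over 231 counted steps of this class, the shift has its median at -3.5 kcal/mol; -4.5 kcal/mol to -2.6 kcal/mol holds eight of ten; this step is among those counted and lies inside that span. On a further step of the class, the estimate of the reaction energy at ωB97M-V/def2-TZVP is the value at B3LYP-D3(BJ)/def2-SVP less 3.5 kcal/mol, give or take 1.0 kcal/mol, as far as that span reaches from the median; it is the shift's spread that the margin measures: how near either level comes to the true value is another matter. On this step: -82.6 kcal/mol less 3.5 kcal/mol gives -86.1 kcal/mol, against -86.5 kcal/mol at ωB97M-V/def2-TZVP, a gap of 0.4 kcal/mol, inside the margin.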